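Five atoms make up the ring in which the bonds change at the saddle point, and the reaction as drawn holds all of them: `COC(=O)[N-:3]/[N+:9](C)=[N:5]/C.C/[CH:4]=[CH:2]\C>>COC(=O)[N:3]1[N:9](C)[N:5](C)[C@H:4](C)[C@@H:2]1C`.

The step drawn here, read from left to right, is a 1,3-dipolar cycloaddition of an azimine to an alkene.

Which atoms are these? Three are the nitrogens of the azimine `C/[N:5]=[N+:9](\C)[N-:3]C(=O)OC`, a chain running N3, N9, N5. The other two are the carbons of the alkene `C/[CH:4]=[CH:2]\C`, C4 and C2, joined by its double bond. The shape of the transition state is endo.

What does the chain carry as drawn? N3 stands at one end, with a formal negative charge and a single bond to N9. It bears the methoxycarbonyl group, attached through the carbonyl carbon. N9 stands in the middle, with a formal positive charge and a methyl group. N5 stands at the other end, doubly bonded to N9, and it bears a methyl group too. Each of the three nitrogens thus has one substituent, and the two ends of the chain differ in what they carry.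

What does the alkene carry? C4 and C2 each bear one methyl group and one hydrogen, and the two methyl groups are drawn on the same side of the double bond. Apart from their labels, the two carbons are alike as drawn.

Which bonds are new? N5-C4 forms, joining the end with the methyl group to one alkene carbon. N3-C2 forms, joining the end with the methoxycarbonyl group to the other. These two new bonds close the ring.

What becomes of the multiple bonds? N5-N9 drops to a single bond, and C4-C2 drops to a single bond. No bond breaks, and every atom of both reactants stays in the product.

What stands at the end? The product `COC(=O)[N:3]1[C@@H:2](C)[C@@H:4](C)[N:5](C)[N:9]1C` is a saturated ring of five atoms as drawn, three nitrogens in a row and two carbons, with no formal charge left. Every substituent stays on the atom that carried it: the methoxycarbonyl group on N3, methyl groups on N9, N5, C4 and C2. C4 and C2 are drawn with defined configurations.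

Energies are electronic, at B3LYP-D3(BJ)/def2-SVP in the gas phase, counted from the complex of the two partners; how far a bond has come means the share made of its change in Wiberg bond order between the path's two ends.

The step has a barrier of 15.0 kcal/mol and a reaction energy of -30.6 kcal/mol.

The saddle point has N5-C4 at 2.19 Å (bond order 0.37) and N3-C2 at 2.15 Å (bond order 0.34).

On the mean the two forming bonds have come 37% of their way at the saddle point; the 45 steps of its class computed alike show a median of 39%, eight of ten between 35% and 41%: this step lies inside that span.

Halved at the median of their reaction energies, -26.9 kcal/mol, these steps show a median of 38% at the saddle points of the more downhill half and of 40% in the other half: in this class the bonds have come less far at the saddle points of the more downhill steps; this step is of the more downhill half.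

From class to class: of the 87 classes computed alike, the third whose median reaction energies are the most downhill (-107.9 kcal/mol to -31.5 kcal/mol) has its classes' saddle points at a median of 27%, the middle third 39%, the third at the uphill end (-9.5 kcal/mol to +39.7 kcal/mol) 51%; this step's class, at -26.9 kcal/mol, is of the middle third; for related steps textbooks know this direction, the more downhill the earlier the saddle point, as the Hammond postulate.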